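`CO[C:6](=[CH2:8])[O:4][CH2:7][C:3](c1ccc(C#N)cc1)=[CH2:9]`

Let me read the reactant, atom by atom. C6 carries a methoxy group, a double bond to the methylene end C8, and O4. O4 links C6 to the methylene C7. C7 sits on C3, and C3 carries a benzene ring with a cyano group and a double bond to the methylene end C9. So the chain runs C8, C6, O4, C7, C3, C9: six atoms, with a double bond at each end.

Here is the step as drawn: `CO[C:6](=[CH2:8])[O:4][CH2:7][C:3](c1ccc(C#N)cc1)=[CH2:9]>>CO[C:6]([CH2:8][CH2:9][C:3](c1ccc(C#N)cc1)=[CH2:7])=[O:4]`.

I go through the changes one by one. C8-C9 forms. O4-C7 breaks. C6-O4 rises to a double bond. C7-C3 rises to a double bond. C8-C6 drops to a single bond. C3-C9 drops to a single bond. The methoxy group stays on C6, so C6 ends up in an ester group. The ring with the cyano group stays on C3.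

The step drawn here, read from left to right, is a Claisen-type [3,3]-sigmatropic rearrangement of an allyl vinyl or allyl aryl ether, sulfide or amine.

At the transition state the reacting atoms form a ring of six atoms, a chair.

Now my questions. How high is that saddle point? From where do I count it? How far does the number move with the level of theory, and with a solvent?

I fix the terms before any energy: the setting, unless another is named: electronic energy, ωB97M-V/def2-TZVP//B3LYP-D3(BJ)/def2-SVP, the gas phase, with a barrier measured from the reactant at its lowest located minimum. For this saddle point the calculation gives a barrier of 22.4 kcal/mol at ωB97M-V/def2-TZVP//B3LYP-D3(BJ)/def2-SVP in the gas phase, in electronic energy, above the reactant at its lowest located minimum.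

Next, the zero. The minimum at the reactant end of the path is a starting point of its own. Counted from there, the same saddle point has a barrier of 19.8 kcal/mol at ωB97M-V/def2-TZVP//B3LYP-D3(BJ)/def2-SVP in the gas phase, in electronic energy, above the minimum at the reactant end of the path.

I keep the geometries and vary the level.

One set of structures, the saddle point and the minima on both sides as optimised at B3LYP-D3(BJ)/def2-SVP, gives a barrier in electronic energy above the reactant at its lowest located minimum in the gas phase of 18.3 kcal/mol at B3LYP-D3(BJ)/def2-SVP, 17.8 kcal/mol at B3LYP/6-31G(d), 23.8 kcal/mol at ωB97X-D/def2-SVP, 22.5 kcal/mol at ωB97X-D/def2-TZVP and 22.4 kcal/mol at ωB97M-V/def2-TZVP.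

I set each one against the geometry's own level. Going from B3LYP-D3(BJ)/def2-SVP to B3LYP/6-31G(d)//B3LYP-D3(BJ)/def2-SVP, in electronic energy in the gas phase, moves the barrier, counted from the reactant at its lowest located minimum, by 0.5 kcal/mol: the two values count as about the same. Next, going from B3LYP-D3(BJ)/def2-SVP to ωB97X-D/def2-SVP//B3LYP-D3(BJ)/def2-SVP, in electronic energy in the gas phase, raises the barrier, counted from the reactant at its lowest located minimum, by 5.5 kcal/mol. And going from B3LYP-D3(BJ)/def2-SVP to ωB97X-D/def2-TZVP//B3LYP-D3(BJ)/def2-SVP, in electronic energy in the gas phase, raises the barrier, counted from the reactant at its lowest located minimum, by 4.2 kcal/mol.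

Last, the solvent models, one at a time. At B3LYP-D3(BJ)/def2-SVP, in electronic energy, a conductor-like polarizable continuum model of toluene in place of the gas phase moves the barrier, counted from the reactant at its lowest located minimum, by 0.3 kcal/mol: the two values count as about the same. Next, at B3LYP-D3(BJ)/def2-SVP, in electronic energy, the SMD (solvation model based on density) continuum model of toluene in place of the gas phase moves the barrier, counted from the reactant at its lowest located minimum, by 0.5 kcal/mol: the two values count as about the same. I go on: at B3LYP-D3(BJ)/def2-SVP, in electronic energy, a conductor-like polarizable continuum model of acetonitrile in place of the gas phase moves the barrier, counted from the reactant at its lowest located minimum, by 0.5 kcal/mol: the two values count as about the same. And at B3LYP-D3(BJ)/def2-SVP, in electronic energy, the SMD (solvation model based on density) continuum model of acetonitrile in place of the gas phase moves the barrier, counted from the reactant at its lowest located minimum, by 0.5 kcal/mol: the two values count as about the same.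

Where does the step lead?

The step has a reaction energy of -38.1 kcal/mol at B3LYP-D3(BJ)/def2-SVP in the gas phase, in electronic energy, between the minima at the two ends of the path.

The step has a reaction energy of -39.4 kcal/mol at ωB97M-V/def2-TZVP//B3LYP-D3(BJ)/def2-SVP in the gas phase, in electronic energy, between the minima at the two ends of the path.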